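`C[N+:9](=[CH2:5])[CH2-:3].C[CH:2]=[CH2:4]>>C[N:9]1[CH2:5][CH2:4][C@H:2](C)[CH2:3]1`

`C[N+:9](=[CH2:5])[CH2-:3].CO[CH:2]=[CH2:4]>>CO[C@H:2]1[CH2:3][N:9](C)[CH2:5][CH2:4]1`

One class holds both reactions shown: taken from left to right as drawn, either one is a 1,3-dipolar cycloaddition of an azomethine ylide to an alkene.

The methyl member and the methoxy member share one left-hand molecule, the azomethine ylide `[CH2:5]=[N+:9]([CH2-:3])C`, in which the positively charged N9 is joined to C5 by a double bond and to the negatively charged C3 by a single bond. The other left-hand molecule is an alkene with the double bond C4-C2: `[CH2:4]=[CH:2]C` in the methyl member, `[CH2:4]=[CH:2]OC` in the methoxy member. On the right-hand side stands one neutral five-membered ring of N9, C5, C4, C2 and C3: `C[C@H:2]1[CH2:4][CH2:5][N:9](C)[CH2:3]1` in the methyl member, `CO[C@@H:2]1[CH2:4][CH2:5][N:9](C)[CH2:3]1` in the methoxy member. The right-hand side has two bonds that the left-hand side lacks, C5-C4 and C3-C2. C5-N9 drops to a single bond, and C4-C2 drops to a single bond. The one group that differs is the substituent on C2, methyl in one member and methoxy in the other. It stands directly on an atom whose bonds change, on both sides: on the left on one end of the alkene double bond, on the right on the ring carbon bonded to C3 and C4.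

Two reaction energies within 1.0 kcal/mol of each other are too close to call; otherwise the more negative one is named as the lower; structures are not part of the comparison: reactants and products are those optimised at B3LYP-D3(BJ)/def2-SVP for both levels; neither the kind of energy nor the medium changes: each number is an electronic reaction energy in the gas phase; either member's reaction energy is a difference between the separate, relaxed molecules of the two sides: right-hand side less left-hand side. Taken at B3LYP/def2-SVP, the reaction energy is -63.3 kcal/mol in the methyl member's case and -60.0 kcal/mol in the methoxy member's; the methyl member's reaction energy is the lower of the two, by 3.3 kcal/mol. The methyl member has a reaction energy of -69.1 kcal/mol at B3LYP-D3(BJ)/def2-SVP, the methoxy member one of -65.1 kcal/mol; the methyl member's reaction energy is the lower of the two, by 4.0 kcal/mol. Run the methoxy member's reaction forwards and the methyl member's backwards, on paper: the energy of that exchange is the methoxy member's reaction energy less the methyl member's. On going from B3LYP/def2-SVP to B3LYP-D3(BJ)/def2-SVP the reaction energy of the methyl member shifts by -5.8 kcal/mol, the one of the methoxy member by -5.1 kcal/mol; with its sign, the difference is +3.3 kcal/mol before and +4.0 kcal/mol after the change, 0.7 kcal/mol apart. For 603 counted pairs from 487 reactions of the class, the median shift of a reaction energy is 7.7 kcal/mol in size, the median change of a difference 0.8 kcal/mol; eight in ten differences change by 1.4 kcal/mol or less; of 487 pairs with a lower member at B3LYP/def2-SVP, that member is still the lower at B3LYP-D3(BJ)/def2-SVP in 442, the other one in 2, and the call is too close in 43; this pair was itself counted for the class. Given a further pair from this class, take the difference as it stands at B3LYP/def2-SVP and use that value at B3LYP-D3(BJ)/def2-SVP: eight pairs out of ten stay within 1.4 kcal/mol; the lower member stays the lower in 442 of 487 pairs that can be ranked; single reaction energies are shifted at least twice as much, 7.7 kcal/mol against 0.8 kcal/mol in the median; whether either level is right in itself, these counts do not say. This pair: a change of 0.7 kcal/mol in the difference, within the 1.4 kcal/mol that covers eight pairs in ten; the methyl member stays the lower member, at B3LYP/def2-SVP and at B3LYP-D3(BJ)/def2-SVP.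

How often such an estimate holds was counted on some computed cases of the class; for further cases it may hold less often.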